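Methyl member: `CCC[C:9]#[N+:7][S-:3].C[C:5](C)=[CH2:1]>>CCC[C:9]1=[N:7][S:3][CH2:1][C:5]1(C)C`

Formyl member: `CCC[C:9]#[N+:7][S-:3].C[C:5](C=O)=[CH2:1]>>CCC[C:9]1=[N:7][S:3][CH2:1][C@@:5]1(C)C=O`

The two reactions shown share their class: either one, taken from left to right as drawn, is a 1,3-dipolar cycloaddition of a nitrile sulfide to an alkene.

One group differs: where the methyl member has two methyl groups on C5, the formyl member has one methyl group and one formyl group. Left-hand side, in both members: the nitrile sulfide `CCC[C:9]#[N+:7][S-:3]`, with a propyl chain on C9, C9 triply bonded to N7, the positive formal charge on N7, and the negative formal charge on S3, which is bonded to N7. Beside it stands the alkene, `[CH2:1]=[C:5](C)C` in the methyl member and `[CH2:1]=[C:5](C)C=O` in the formyl member, with the double bond C5-C1 and C1 as its methylene end. Right-hand side: one molecule in each member, a five-membered ring with no formal charges. The ring runs C9, N7, S3, C1, C5. Two bonds form, C9-C5 and S3-C1, and these close the ring. C5-C1 drops to a single bond, and C9-N7, drawn triple on the left, is drawn double on the right. The formyl group is attached directly to C5 on both sides, so it sits on an atom whose bonds change: on the left an alkene carbon, on the right a ring carbon bonded to C9 and C1.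

Both reaction energies are defined alike: the difference between the separate, relaxed molecules of the two sides, with the left-hand side subtracted; what is compared throughout is the electronic reaction energy in the gas phase; reaction energies are ranked with their signs, the more negative being the lower, and not ranked at 1.0 kcal/mol or less apart; the four numbers rest on the structures optimised at B3LYP-D3(BJ)/def2-SVP.

For the reaction energy at B3LYP-D3(BJ)/def2-SVP the calculation returns -41.4 kcal/mol for the methyl member and -37.2 kcal/mol for the formyl member; the difference comes to 4.2 kcal/mol, and the lower value belongs to the methyl member.

At B3LYP-D3(BJ)/def2-TZVP, -37.6 kcal/mol is computed as the reaction energy of the methyl member, -33.1 kcal/mol as that of the formyl member; the difference comes to 4.5 kcal/mol, and the lower value belongs to the methyl member.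

The difference, the formyl member's reaction energy less the methyl member's, is itself a reaction energy: that of a formal exchange, the formyl member's reaction run forwards and the methyl member's run backwards.

Putting B3LYP-D3(BJ)/def2-TZVP in place of B3LYP-D3(BJ)/def2-SVP shifts the methyl member's reaction energy by +3.8 kcal/mol and the formyl member's by +4.1 kcal/mol; the difference reads +4.2 kcal/mol at B3LYP-D3(BJ)/def2-SVP and +4.5 kcal/mol at B3LYP-D3(BJ)/def2-TZVP and so changes by 0.3 kcal/mol.

From 638 reactions of this class 1,143 pairs were formed and counted: a pair's difference changes by a median of 0.5 kcal/mol, against 3.6 kcal/mol for a reaction energy alone, both as sizes; in eight pairs out of ten the change is 1.1 kcal/mol or less; ranking is possible at B3LYP-D3(BJ)/def2-SVP for 887 pairs: at B3LYP-D3(BJ)/def2-TZVP the ranking comes out the same in 827, opposite in none, too close to call in 60; the pairs counted for the class include this pair.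

On a further pair from this class, take the difference at B3LYP-D3(BJ)/def2-TZVP to be its value at B3LYP-D3(BJ)/def2-SVP: within 1.1 kcal/mol of that value eight times out of ten; the ranking is kept in 827 of 887 ranked pairs; one reaction energy alone shifts by 3.6 kcal/mol in the median, at least double the 0.5 kcal/mol of a difference; the counts compare one setting with the other and give no verdict on either level.

Held against that rule, this pair's difference changes by 0.3 kcal/mol, within the rule's 1.1 kcal/mol; and the methyl member keeps the lower reaction energy from B3LYP-D3(BJ)/def2-SVP to B3LYP-D3(BJ)/def2-TZVP.

How often such an estimate holds was counted on some computed cases of the class; for further cases it may hold less often.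

On the same geometries the more reliable ωB97M-V/def2-TZVP gives reaction energies of -48.7 kcal/mol for the methyl member and -44.6 kcal/mol for the formyl member.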